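`CC[C:2]#[N+:4][CH2-:7].CC[C:1]#[CH:9]>>CC[C:2]1=[N:4][CH2:7][CH:9]=[C:1]1CC`

`CC[C:2]#[N+:4][CH2-:7].CC(C)[C:1]#[CH:9]>>CC[C:2]1=[N:4][CH2:7][CH:9]=[C:1]1C(C)C`

One class holds both reactions shown: taken from left to right as drawn, either one is a 1,3-dipolar cycloaddition of a nitrile ylide to an alkyne.

The ethyl group on the alkyne of the ethyl member is an isopropyl group in the isopropyl member. On the left-hand side of each reaction stand two molecules. One is the nitrile ylide, the same in both members: a chain of C2, N4 and C7, with an ethyl group on C2, a triple bond from C2 to N4, a formal positive charge on N4 and a formal negative charge on the methylene carbon C7. The other is a terminal alkyne whose end carbon C9 carries a hydrogen. On the right-hand side stands one neutral molecule with a five-membered ring. Its ring runs through C2, N4, C7, C9 and C1 and closes on C2. Two bonds are new there: C2-C1 and C7-C9. No bond is gone outright. C1-C9, a triple bond on the left, is a double bond on the right, and the carbon-nitrogen triple bond of the ylide is a double bond in the ring. The changed group stands directly on C1, an atom whose bonds change, on both sides: on the alkyne carbon at the left, and on the ring carbon joined to C2 at the right.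

Lower means more negative or less positive, and a lower member is named only where the two differ by more than 1.0 kcal/mol; what is compared throughout is the electronic reaction energy in the gas phase; right-hand side less left-hand side, taken between the separate, relaxed molecules of the two sides: that is either member's reaction energy; the structures of reactants and products were optimised once, at B3LYP-D3(BJ)/def2-SVP, and both levels use them. The reaction energies at B3LYP/def2-SVP are -86.7 kcal/mol (the ethyl member) and -85.4 kcal/mol (the isopropyl member): a difference of 1.3 kcal/mol, and the ethyl member lies lower. The ethyl member's reaction energy at B3LYP-D3(BJ)/def2-SVP amounts to -93.3 kcal/mol, the isopropyl member's to -92.9 kcal/mol; the two differ by 0.4 kcal/mol: too close to call. The difference, the isopropyl member's reaction energy less the ethyl member's, is itself a reaction energy: that of a formal exchange, the isopropyl member's reaction run forwards and the ethyl member's run backwards. On going from B3LYP/def2-SVP to B3LYP-D3(BJ)/def2-SVP the reaction energy of the ethyl member shifts by -6.6 kcal/mol, the one of the isopropyl member by -7.5 kcal/mol: the difference goes from +1.3 kcal/mol to +0.4 kcal/mol, a change of 0.9 kcal/mol. In this class, where 330 pairs of 305 reactions are counted, by size, reaction energies shift by 7.0 kcal/mol in the median and differences change by 0.7 kcal/mol; eight in ten differences change by no more than 1.4 kcal/mol; a lower member can be named at B3LYP/def2-SVP in 218 pairs: at B3LYP-D3(BJ)/def2-SVP the same member is lower in 161, the other in 1, and the call is too close in 56; this pair is one of the pairs counted for the class. Given a further pair from this class, take the difference as it stands at B3LYP/def2-SVP and use that value at B3LYP-D3(BJ)/def2-SVP: eight pairs out of ten stay within 1.4 kcal/mol; the lower member stays the lower in 161 of 218 pairs that can be ranked; single reaction energies are shifted at least twice as much, 7.0 kcal/mol against 0.7 kcal/mol in the median; the accuracy of either level is not what these counts test. For this pair the rule is off by 0.9 kcal/mol, a miss within the 1.4 kcal/mol that covers eight pairs in ten; the ethyl member lies lower at B3LYP/def2-SVP, while at B3LYP-D3(BJ)/def2-SVP no lower member can be named.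

How often such an estimate holds was counted on some computed cases of the class; for further cases it may hold less often.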